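What happens when trimethylsilyl azide meets methyl vinyl ether, and how high is the barrier of that step?

Start with the groups that sit on the reacting atoms, as they stand in the drawing: `C[Si](C)(C)[N:3]=[N+:7]=[N-:8].CO[CH:9]=[CH2:5]>>CO[C@@H:9]1[N:3]([Si](C)(C)C)[N:7]=[N:8][CH2:5]1`. The step drawn here, read from left to right, is a 1,3-dipolar cycloaddition of an azide to an alkene.

The azide is `C[Si](C)(C)[N:3]=[N+:7]=[N-:8]`. Its chain of three nitrogens runs N3, N7, N8, and N3 carries the trimethylsilyl group: one silicon with three methyl groups. N7 bears a formal positive charge and N8 a formal negative charge, and double bonds join N3 to N7 and N7 to N8. The alkene is `[CH2:5]=[CH:9]OC`. Its double bond joins C9 to C5. C9 carries the methoxy group through its oxygen, and one hydrogen. C5 is the methylene end, with two hydrogens and no other group.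

The labels tell us which ends meet. N3, the nitrogen with the silyl group, bonds to C9, the carbon with the methoxy group: N3-C9 forms. N8, the bare end of the azide, bonds to the methylene end: N8-C5 forms. Two bonds form in this step, and none breaks. C9-C5 drops to a single bond, and N3-N7 drops to a single bond. The middle nitrogen, N7, takes part in neither new bond. At the saddle point the reacting atoms N3, N7, N8, C5 and C9 form a ring of five atoms.

The product, `CO[C@H:9]1[CH2:5][N:8]=[N:7][N:3]1[Si](C)(C)C`, carries no formal charge. New in it is the ring closed by those two bonds. N3 now bears the silyl group and C9; C9 bears the methoxy group, one hydrogen, N3 and C5, and is drawn as a stereocentre; C5 bears N8, C9 and two hydrogens. The drawing joins N7 and N8 by a double bond.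

Counted from the separated molecules; in this class two molecules meet at the saddle point; all at B3LYP-D3(BJ)/def2-SVP, geometries and harmonic frequencies too, as ideal gases at 298.15 K and 1 atm each. A Gibbs free energy of activation adds to the electronic barrier the changes in zero-point energy, thermal enthalpy and, times minus the temperature, entropy. This reaction's barrier: 17.1 kcal/mol in electronic energy, 31.2 kcal/mol in free energy; the correction is +14.1 kcal/mol. The entropy term alone comes to +13.7 kcal/mol: at the saddle point two molecules move as one unit, and free motion has turned into vibration. 470 reactions of the class are counted: their median correction is +13.9 kcal/mol, and four of five run from +12.9 kcal/mol to +15.1 kcal/mol; here it lies inside that range. For a further reaction of the class: its electronic barrier plus 13.9 kcal/mol, margin 1.2 kcal/mol: enough in at least four of five counted reactions. This reaction's own sum, 31.0 kcal/mol, misses the computed 31.2 kcal/mol by 0.2 kcal/mol: inside the margin.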